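The reactant side holds two open-chain molecules: a butadiene that bears a cyano group on an inner carbon, and an aldehyde whose carbonyl group is joined to a vinyl group. The labelled reaction is `N#C[C:6]([CH:1]=[CH2:7])=[CH2:4].C=C[CH:2]=[O:9]>>C=C[C@H:2]1[CH2:4][C:6](C#N)=[CH:1][CH2:7][O:9]1`. As drawn, two bonds form, C4-C2 and C7-O9, and they close a six-membered ring that contains one oxygen atom. In the naming used below, partner A is `[CH2:7]=[CH:1][C:6](=[CH2:4])C#N`, which bears C1, C4, C6 and C7, and partner B is `C=C[CH:2]=[O:9]`, which bears C2 and O9. For the starting point of the carbonyl group and the diene unit, at the reactant end of the path the two partners lie side by side in one complex.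

In e, and in the order reactant end of the path, transition state, product end, the labelled atoms bear these IAO charges, at B3LYP-D3(BJ)/def2-SVP: C4 -0.23, -0.27, -0.25; C6 -0.03, 0.00, -0.04; C1 -0.14, -0.16, -0.12; C7 -0.26, -0.11, -0.04; C2 0.25, 0.15, 0.10; O9 -0.39, -0.41, -0.39.

C7 is the methylene end of the unsubstituted vinyl arm of the diene, joined to C1 and destined for the carbonyl oxygen O9; the largest shift toward positive charge among the labelled atoms on the way to the transition state is C7's: 0.15 e.

Bond by bond, the Wiberg order (IAO basis, at B3LYP-D3(BJ)/def2-SVP) at the reactant end of the path, the transition state, the product end: C4-C2 0.00, 0.41, 0.98; C7-O9 0.01, 0.41, 0.98; C6-C1 1.04, 1.36, 1.79; C4-C6 1.80, 1.38, 0.99; C1-C7 1.93, 1.43, 1.03; C2-O9 1.85, 1.42, 0.94.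

The reacting atoms C4, C6, C1, C7, O9 and C2 form a ring of six atoms at the exo transition state. C4 is the methylene carbon next to the carbon that bears the cyano group, and C2 is the aldehyde carbon, which keeps its vinyl group. C4-C2 makes up 54% of the stretching of the two forming bonds in the transition state's imaginary mode (550i cm-1): the largest share. The diene unit and the carbonyl group both change shape on the way to that ring: to reach its shape at the transition state partner A needs 26.7 kcal/mol of electronic energy and partner B 11.5 kcal/mol at B3LYP-D3(BJ)/def2-SVP in the gas phase: the larger part of the distortion is partner A's. Against this cost of distortion the calculation sets an electronic interaction energy of -15.4 kcal/mol between the two distorted partners at the transition state at B3LYP-D3(BJ)/def2-SVP in the gas phase. Reactant end of the path, transition state, product end: in that order, the sum of the Wiberg orders of the changing bonds that end at one atom: C7 (C7-O9 and C1-C7): 1.94, 1.84, 2.01, the transition state's the lowest of the three. For the closure of the oxygen-containing ring from the diene and the aldehyde, the computed result is a barrier of 28.7 kcal/mol in electronic energy above the separated molecules at ωB97M-V/def2-TZVP//B3LYP-D3(BJ)/def2-SVP in the gas phase.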